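What has to happen when this alkyne meets this sulfenic acid, and how high is the climb?

Start with the bonds that have to be made and broken in `C[Si](C)(C)[C:7]#[CH:5].C[S:1][OH:2]>>C[Si](C)(C)[C:7](=[CH2:5])[S@:1](C)=[O:2]`: C5-H2 forms, C7-S1 forms, and O2-H2 breaks. Let us read the partners slowly. In `[CH:5]#[C:7][Si](C)(C)C` the triple bond runs between C5 and C7; C7 carries a silicon atom with three methyl groups on it, and C5 carries one hydrogen. In `C[S:1][OH:2]` the sulfur S1 has a methyl group and O2 as its neighbours, and O2 holds H2.

Now look at the right-hand side, `[CH2:5]=[C:7]([S@:1](C)=[O:2])[Si](C)(C)C`. C7 still carries its silicon atom and has S1 as a new neighbour. C5 is now a methylene end, with the former H2 as its second hydrogen. C5-C7 is drawn triple on the left and double on the right. S1 and O2 stay joined, drawn single on the left and double on the right, and S1 keeps its methyl group. So H2 has moved from O2 across to C5, and S1 has attached to C7, in the same step as drawn.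

As drawn, from left to right, this step is a syn addition of a sulfenic acid to an alkyne over five centres, giving the vinyl sulfoxide.

Now we walk along the path, and for that you need two conventions. Unless something else is named, an energy here is an electronic energy at B3LYP-D3(BJ)/def2-SVP in the gas phase and a barrier is counted from the complex of the two partners. The bond orders are of Wiberg's kind, in the IAO basis. The path runs in one stage.

Keep your eye on H2 and its two neighbours, O2 and C5, and on the gap between C7 and S1: at 1% of the stretch of the path in which the bonds change, the electronic energy at B3LYP-D3(BJ)/def2-SVP in the gas phase is 6.2 kcal/mol above the complex of the two partners, with C5-H2 at 1.89 Å (bond order 0.07), C7-S1 at 2.88 Å (0.06), O2-H2 at 0.99 Å (0.79).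

Where does the transition state lie? The transition state comes at 49% of the stretch of the path in which the bonds change. How far have the bonds moved by then? The three forming and breaking bonds have made 45% of their change in bond order at the transition state, on average: by that measure (under 40% early, over 60% late) it is central; where it lies on the way, in per cent of the stretch, is another measure. Stay with the same atoms, and read O2-H2 beside C5-H2 and C7-S1 at that saddle point: at 49% of the stretch of the path in which the bonds change, the electronic energy at B3LYP-D3(BJ)/def2-SVP in the gas phase is 17.9 kcal/mol above the complex of the two partners, with C5-H2 at 1.37 Å (bond order 0.43), C7-S1 at 2.47 Å (0.36), O2-H2 at 1.22 Å (0.46).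

From the point at 49% of that stretch the energy has 28.4 kcal/mol yet to fall to the minimum at the product end of the path. The calculation finds a reaction energy of -10.5 kcal/mol at B3LYP-D3(BJ)/def2-SVP in the gas phase, in electronic energy, between the minima at the two ends of the path.

How high, then, is the climb that you asked about? That climb comes out as a barrier of 17.9 kcal/mol at B3LYP-D3(BJ)/def2-SVP in the gas phase, in electronic energy, above the complex of the two partners. Beside it stands a barrier of 21.7 kcal/mol at ωB97M-V/def2-TZVP//B3LYP-D3(BJ)/def2-SVP in the gas phase, in electronic energy, above the complex of the two partners. The def2-SVP basis is too small for the bonds of oxidised sulfur. This step's reaction energy is better taken from ωB97M-V/def2-TZVP, which on the same geometries gives -17.6 kcal/mol.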